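`C=C/[CH:4]=[CH:9]\[CH:1]=[CH:3]/[CH2:8]COC>>C=C[CH2:4]/[CH:9]=[CH:1]\[CH:3]=[CH:8]\COC`

`C=C/[CH:4]=[CH:9]\[CH:1]=[CH:3]/[CH2:8]c1ccc(F)cc1>>C=C[CH2:4]/[CH:9]=[CH:1]\[CH:3]=[CH:8]\c1ccc(F)cc1`

The two reactions drawn here belong to one class: read from left to right, each is a [1,5]-sigmatropic hydrogen shift.

What stays the same in the methoxymethyl member and the 4-fluorophenyl member is the reacting chain of seven carbons: a vinyl end, then C4, C9, C1, C3 and C8. Each reactant is an open-chain conjugated triene, with double bonds at C4-C9, at C1-C3 and in the vinyl end, and C8 is a saturated carbon that bears H8. In both reactions H8-C4 forms and H8-C8 breaks; C4 and C8 stand at the two ends of the five-carbon stretch C4, C9, C1, C3, C8. In the same step C8-C3 rises to a double bond, C1-C9 rises to a double bond, C3-C1 drops to a single bond and C9-C4 drops to a single bond. The one group that differs is bonded directly to C8, an atom of the reacting stretch. In the methoxymethyl member it is a methylene joined to an oxygen that carries a methyl; in the 4-fluorophenyl member it is a benzene ring attached through one ring carbon, with fluorine on the ring carbon opposite. Each product is a conjugated diene with the group on its C8 terminus, and C4, now saturated, links that diene to the vinyl end.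

For either member a barrier is the height above the reactant at its lowest located minimum; the level and the medium stay the same throughout: B3LYP-D3(BJ)/def2-SVP, in the gas phase; each structure is optimised at B3LYP-D3(BJ)/def2-SVP, and the harmonic frequencies are computed on it at the same level; at 1.0 kcal/mol or less a gap counts as too close to call; zero-point-corrected means that the zero-point energy of the harmonic vibrations is added to the electronic energy. The methoxymethyl member comes to a barrier of 38.3 kcal/mol in electronic energy, the 4-fluorophenyl member to one of 35.9 kcal/mol: the two lie 2.4 kcal/mol apart, and the 4-fluorophenyl member has the lower barrier. For the methoxymethyl member the barrier in the zero-point-corrected energy is 34.8 kcal/mol, for the 4-fluorophenyl member it is 32.5 kcal/mol; the gap is 2.3 kcal/mol, and the lower barrier is the 4-fluorophenyl member's. Going from electronic energy to the zero-point-corrected energy, the barrier of the methoxymethyl member moves by -3.5 kcal/mol, that of the 4-fluorophenyl member by -3.4 kcal/mol; the gap, the 4-fluorophenyl member's barrier less the methoxymethyl member's, goes from -2.4 kcal/mol to -2.3 kcal/mol: a move of 0.1 kcal/mol. Over 146 counted pairs, made of 105 reactions of this class, a barrier's move has a median size of 3.0 kcal/mol, a gap's move one of 0.1 kcal/mol, and eight of ten gaps move by no more than 0.2 kcal/mol; the order that is called in electronic energy, in 58 pairs, stands in the zero-point-corrected energy in 56, is turned round in none and is too close to call in 2; this pair is among those counted. When a further pair of the class is taken up, the estimate of the gap in the zero-point-corrected energy is the gap in electronic energy, to within 0.2 kcal/mol in eight cases of ten; a barrier by itself moves by 3.0 kcal/mol in the median, at least twice as far as a gap (0.1 kcal/mol); these numbers are on the change of the kind of energy alone, not on how true the harmonic treatment is. The gap of this pair moves by 0.1 kcal/mol, which lies within the 0.2 kcal/mol of eight in ten; the order of the two holds, with the 4-fluorophenyl member the lower in electronic energy as in the zero-point-corrected energy.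

How often such an estimate holds was counted on some computed cases of the class; for further cases it may hold less often.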